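Let us put the whole step on the board, labels and all: `FC(F)(CO[C@]([NH2+:6]CCC)([O-:1])CC1=C(c2ccc(cc2)Cl)N=C(S)N[C@H]1c1occc1)F.[nH:9]1[c:10](=[O:8])cccc1>>c1ccc([C@@H]2NC(S)=NC(c3ccc(cc3)Cl)=C2C[C@]([OH:1])([NH:6]CCC)OCC(F)(F)F)o1.c1ccc[n:9][c:10]1[OH:8]`.

The forecaster thought of the pyridone as a shuttle that would give H9 to O1 and take H6 from N6.

Let us read the drawing with care. On the left, N6 bears H6 and a positive charge, and O1 bears a negative charge. N6 and O1 sit on one carbon, which also carries the trifluoroethoxy group and a methylene link to a six-membered ring. The pyridone holds H9 on N9, and C10 carries O8 through a double bond. On the right, the former H9 sits on O1, the former H6 sits on O8, and the two formal charges are gone. Two bonds form, O1-H9 and H6-O8, and two break, N6-H6 and N9-H9.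

The change drawn is a proton relay via 2-pyridone that turns a zwitterionic tetrahedral adduct into the neutral form.

What did the structures promise to somebody without a computer? The forecaster reasoned that the separated charges would be poorly supported. It argued that neutralising them would be a strong driving force. The forecaster judged O1 to be a very strong base. It thought the trifluoroethoxy group would temper that only slightly. The proton on N6 was thought to be acidic as well. The forecaster assumed that little motion would be needed beyond sliding the two protons between their partners. It thought the main cost would lie in protonating O8, since a carbonyl oxygen should be a weak base. The forecaster expected an early transition state and a low barrier. It reasoned that early character would favour the donor. H9 should therefore lie nearer to N9 than to O1, with N9-H9 the shorter of the two and O1-H9 the longer.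

Now we turn to the calculation. The source of both geometries and energies is OrbMol v2, a neural network potential. Energies are gas-phase electronic energy, counted from the minimum on the reactant side, except where stated; in that minimum the molecules lie together as a single complex.

How high is the saddle point? Our calculation returns a barrier of 5.2 kcal/mol. The blind forecast of 3.0 kcal/mol for the barrier ended up 2.2 kcal/mol too low. For the step as a whole we write down a reaction energy of -1.7 kcal/mol, between the two end minima, where the products stay together as one complex. The path was traced from one initial conformer.

Now we look at the geometry, taking the two protons one at a time. For H6 we set N6-H6 measuring 1.05 Å at the path's reactant end beside N6-H6 of length 1.11 Å at the transition state. Its partner O8 shows H6-O8 of length 1.47 Å at the saddle, and on the other side of the board we write H6-O8 measuring 1.00 Å at the path's product end.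

How far has each bond changed? Bond orders are of Wiberg's kind, taken from GFN2-xTB. Around H6 the saddle point has an N6-H6 bond order of 0.67 in the transition state and an H6-O8 bond order of 0.21. In the ring of the shuttle we note an O8-C10 bond order of 1.38. Around H9 the same picture has an N9-H9 bond order of 0.36 and an O1-H9 bond order of 0.51.

That leaves the lengths around H9, the proton that the pyridone gives up. On the nitrogen side we compare N9-H9 measuring 1.05 Å at the reactant end with an N9-H9 separation of 1.35 Å at the saddle. The forecast of 1.18 Å for N9-H9 lay 0.17 Å too short. On the oxygen side we set O1-H9 measuring 1.00 Å at the path's end beside O1-H9 of length 1.14 Å at the saddle. The guess of 1.35 Å for O1-H9 proved 0.21 Å too long. The potential aims to copy ωB97M-V with def2-TZVPD. To match DFT on steps of this kind, the energy of the saddle point was lowered by three tenths of a kcal/mol.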